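`N#CC[C:5]#[N+:3][CH-:8]/[CH:7]=[CH:10]\[CH3:1]`

H1-C5 has to form and H1-C1 has to break as we go across `N#CC[C:5]#[N+:3][CH-:8]/[CH:7]=[CH:10]\[CH3:1]>>N#CC/[CH:5]=[N:3]/[CH:8]=[CH:7]\[CH:10]=[CH2:1]`. The step drawn here, read from left to right, is a [1,6] shift of hydrogen from a methyl group, cis to the dipole on the far carbon of the vinyl group, to the nitrile carbon of a C-vinyl nitrile ylide, giving a 2-azatriene.

Let us read the left side atom by atom, taking our time. C1 is the methyl carbon, and it holds H1 along with two other hydrogens. C1 is joined to C10, C10 is double-bonded to C7, and C7 is joined to C8, which holds one hydrogen and bears the formal minus sign. C8 is joined to N3, which bears the formal plus sign, and N3 is triple-bonded to C5. C5 holds no hydrogen on this side. It bears a methylene carrying a cyano group, and that group is drawn alike on both sides of the arrow.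

Counting along the chain from C1 to C5, we pass C10, C7, C8 and N3, which makes six atoms with both ends included. H1 has to travel from one end of that chain to the other.

Now the right side. C5 holds the former H1 and is double-bonded to N3, N3 is single-bonded to C8, C8 is double-bonded to C7, C7 is single-bonded to C10, and C10 is double-bonded to C1, a methylene end with two hydrogens. So the drawing asks for a shift of the double bonds as well: C1-C10 rises to a double bond, C10-C7 drops to a single bond, and C7-C8 rises to a double bond.

We fix our terms on the board: unless something else is named, an energy here is an electronic energy at B3LYP-D3(BJ)/def2-SVP in the gas phase and a barrier is counted from the minimum at the reactant end of the path. In the same way, bond orders are Wiberg bond orders in the IAO basis and charges are IAO charges. The path runs in one stage.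

Our eye goes to H1, between C1 and C5: 6% of the way along the stretch of the path in which the bonds change, the electronic energy at B3LYP-D3(BJ)/def2-SVP in the gas phase lies 5.2 kcal/mol above the minimum at the reactant end of the path; H1-C5 measures 2.04 Å (bond order 0.06), H1-C1 measures 1.11 Å (0.89).

Where does the transition state lie? The transition state is reached at 60% of the stretch of the path in which the bonds change.

How far have the bond orders of H1-C1 and H1-C5 moved there? The two forming and breaking bonds have made 44% of their change in bond order at the transition state, on average: by that measure (under 40% early, over 60% late) it is central; where it lies on the way, in per cent of the stretch, is another measure.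

How high is the climb? The calculation gives a barrier of 12.6 kcal/mol in electronic energy above the minimum at the reactant end of the path at B3LYP-D3(BJ)/def2-SVP in the gas phase. Right beside it stands a barrier of 15.6 kcal/mol in electronic energy above the minimum at the reactant end of the path at ωB97M-V/def2-TZVP//B3LYP-D3(BJ)/def2-SVP in the gas phase.

We return to H1, between C5 and C1: 74% of the way along the stretch of the path in which the bonds change, the electronic energy at B3LYP-D3(BJ)/def2-SVP in the gas phase lies 6.8 kcal/mol above the minimum at the reactant end of the path; H1-C5 measures 1.17 Å (bond order 0.72), H1-C1 measures 1.60 Å (0.20).

From the point at 74% of that stretch the energy has 22.4 kcal/mol yet to fall to the minimum at the product end of the path. For the whole step we have a reaction energy that comes to -15.6 kcal/mol in electronic energy between the minima at the two ends of the path at B3LYP-D3(BJ)/def2-SVP in the gas phase.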